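What the forecaster could see was the drawing of the step, the bonds that change in it, the level and the medium; what it could not see was any number of the calculation, whether an energy, a length at the saddle point or a bond order. The step in question runs `CC(=O)O/[CH:1]=[CH:5]\[CH:4]=[CH2:6].FC(F)[CH:9]=[O:2]>>CC(=O)O[C@@H:1]1[CH:5]=[CH:4][CH2:6][O:2][C@H:9]1C(F)F`. The step drawn here, read from left to right, is a hetero-Diels-Alder reaction of a diene with a heterodienophile. Partner A is `[CH2:6]=[CH:4]/[CH:5]=[CH:1]\OC(C)=O`, which bears C1, C4, C5 and C6, and partner B is `[O:2]=[CH:9]C(F)F`, which bears O2 and C9.

The drawing alone settles a good deal. The ester group stands on C1, at one end of the chain C1, C5, C4, C6, and C6 is the methylene end of that chain. C9 carries the difluoromethyl group and is doubly bonded to O2. Two bonds form, C1-C9 and C6-O2, and the product holds a six-membered ring made of C1, C5, C4, C6, O2 and C9. In the drawn product, C5-C4 rises to a double bond, while C1-C5, C4-C6 and C9-O2 each drop to a single bond.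

From these structures the forecaster built its case. The forecaster reasoned that the ester oxygen on C1 would push electron density into the diene, most of all at the far terminus. It reasoned that the difluoromethyl group would withdraw density from the carbonyl and leave C9 strongly electrophilic. The forecaster expected the polarized aldehyde to give a markedly uneven transition state. The forecaster argued that the carbonyl oxygen would be a poor nucleophile toward C6 until the carbon-carbon bond had begun to build up charge. C1-C9 should therefore be the more advanced bond, and C6-O2 should stand clearly longer. The forecaster judged the ester group a moderate donor and the carbonyl fairly activated, and it thought the lack of a catalyst would still exact a price. It expected the cis placement of the ester group to add some cost on the way to the reactive diene geometry. It guessed a figure for the electronic barrier. The forecaster concluded that the transition state would be central.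

The calculation locates a saddle point with a single imaginary frequency of 582i cm-1, and the path has a single stage. Along that motion, C1-C9 makes up 70% of the stretching of the two forming bonds in the imaginary mode, and C6-O2 makes up 30% of the stretching of the two forming bonds in the imaginary mode. The transition state is endo, with difluoromethyl as the reference group, and its reacting atoms form a ring of six atoms.

The optimised structure has C1-C9 measuring 2.01 Å at the transition state. The forecast of 2.05 Å for C1-C9 came out 0.04 Å too long, which counts as a hit. The oxygen end of the new ring comes in with C6-O2 measuring 2.07 Å. The forecast of 2.55 Å for C6-O2 came out 0.48 Å too long.

Lengths are one measure of these bonds, and electron sharing is another. The bond orders are of Wiberg's kind, in the IAO basis and the charges are IAO charges, at B3LYP-D3(BJ)/def2-SVP. In these terms the two new contacts carry a bond order of 0.47 for C1-C9 at the transition state and a bond order of 0.35 for C6-O2. The bonds inside the old framework stand at a bond order of 1.45 for C5-C4, a bond order of 1.32 for C1-C5 and a bond order of 1.47 for C4-C6, and the carbonyl shows a bond order of 1.44 for C9-O2. Measured against the whole path, C1-C9 stands at 48% of its change in bond order, and C6-O2 stands at 36% of its change in bond order. Their balance comes out as a synchronicity of 0.85 at the transition state, and the two forming bonds have made 42% of their change in bond order on average at the transition state. On the position of the saddle point along the path, the blind forecast that the transition state would be central holds: the saddle point is central.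

Turning from the bonds to the partners, partner A has given up 0.26 e of charge at the transition state, and partner B has taken up 0.26 e of charge at the transition state. The frontier orbitals come next, and the gap from the HOMO of partner A to the LUMO of partner B at B3LYP-D3(BJ)/def2-SVP, 4.3 eV, is smaller than the gap from the HOMO of partner B to the LUMO of partner A at B3LYP-D3(BJ)/def2-SVP, 6.6 eV.

For the energetics, the level is ωB97M-V/def2-TZVP//B3LYP-D3(BJ)/def2-SVP in the gas phase, the energies are given in electronic energy and a barrier is counted from the separated molecules, unless something else is named. Bringing each partner into its saddle-point shape has a price, and the electronic distortion energy of partner B at B3LYP-D3(BJ)/def2-SVP in the gas phase, 15.5 kcal/mol, is smaller than that of partner A, 30.0 kcal/mol. The 30.0 kcal/mol of electronic energy to distort partner A, the 15.5 kcal/mol of electronic energy to distort partner B and the electronic interaction energy of -28.4 kcal/mol between them add up to the barrier of 17.1 kcal/mol in electronic energy above the separated molecules at B3LYP-D3(BJ)/def2-SVP in the gas phase. The step as a whole comes with a -31.9 kcal/mol reaction energy between the separate, relaxed molecules of the two sides, in electronic energy at ωB97M-V/def2-TZVP//B3LYP-D3(BJ)/def2-SVP in the gas phase. For the climb itself, the calculation gives a barrier that comes to 23.5 kcal/mol above the separated molecules, in electronic energy at ωB97M-V/def2-TZVP//B3LYP-D3(BJ)/def2-SVP in the gas phase. The blind forecast of 22.0 kcal/mol for the barrier in electronic energy above the separated molecules at ωB97M-V/def2-TZVP//B3LYP-D3(BJ)/def2-SVP in the gas phase came out 1.5 kcal/mol too low, which counts as a hit.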